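A: The forecaster saw two drawn structures, the list of bonds that change, the method and the medium. It saw no energy and no geometry of the saddle point. The reactant is `C[N:4](C)[CH:9](C)[NH:6][OH:2]`, the product `C[N:4](C)[NH:6][CH:9](C)[OH:2]`.

B: Read them for me.

A: In the reactant C9 carries a methyl group, the dimethylamino nitrogen N4 and the nitrogen N6, and N6 carries the hydroxyl oxygen O2. In the product C9 carries O2 and N6, and N6 carries N4. So N4-N6 forms and C9-O2 forms, while C9-N4 breaks and N6-O2 breaks. The four reacting atoms make a ring of four at the transition state.

B: What did the forecaster make of that ring?

A: The forecaster reasoned that N4 would act as a nucleophile toward N6. It thought the nitrogen-oxygen bond weak and expected it to stretch easily. It reasoned that positive character would build on C9, and that N6 and the methyl group would stabilise it. The forecaster pictured a polarised transition state, and it expected this to cost less than a symmetric exchange of sigma bonds.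

B: Then a small barrier?

A: Not quite. The forecaster argued that a ring of four heavy atoms would be costly, and that making two bonds while breaking two would keep the barrier up.

B: And the position of the saddle point?

A: The forecaster thought the product would lie below the reactant, since a strong carbon-oxygen bond would replace a weak nitrogen-oxygen one. It reasoned that the exchange of four bonds would nevertheless keep the transition state central. The breaking bond to C9 was expected to be much stretched, and the new nitrogen-nitrogen contact was expected to stand beyond its final length.

B: Now the saddle point itself. What are the four distances?

A: The calculation gives N4-N6 at 1.66 Å and C9-O2 at 2.21 Å and C9-N4 at 1.67 Å and N6-O2 at 2.24 Å at the transition state.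

B: Distances alone say nothing on shares of change. Which measure do you use?

A: For what comes next, by bond order is meant the Wiberg bond order in the IAO basis, by charge the IAO charge, at B3LYP-D3(BJ)/def2-SVP on the data set's geometries. For the two bonds to N4: N4-N6 stands at 67% of its change in bond order at the transition state, and C9-N4 stands at 35% of its change in bond order. For the two bonds to O2: N6-O2 stands at 83% of its change in bond order, and C9-O2 stands at 18% of its change in bond order.

B: So what does oxygen look like there?

A: The calculation puts -0.88 e on O2, beside 0.19 e on C9. Among the bonds, the bond order of N6-O2 at the transition state, 0.22, is smaller than that of C9-N4, 0.64.

B: And averaged over the four?

A: On the average: the four forming and breaking bonds have made 51% of their change in bond order on average at the transition state. The calculation also gives a synchronicity of 0.68 at the transition state.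

B: Before the energies, state the convention.

A: For the energies, the level is B3LYP-D3/TZVP in the gas phase and the energies are given in electronic energy, unless something else is named; a barrier is counted from the reactant as the data set optimised it on its own. The RGD1 data set reports no path followed from this saddle point at a DFT level; it assigned the saddle point to this reaction with a trained classifier; the energies, at B3LYP-D3/TZVP, are the set's own, and the bond orders and charges are ours, at B3LYP-D3(BJ)/def2-SVP on the set's geometries.

B: How high is it?

A: The calculation gives a barrier of 65.6 kcal/mol in electronic energy at B3LYP-D3/TZVP in the gas phase (above the reactant as the data set optimised it on its own).

B: And the two sides against each other?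

A: The calculation gives a reaction energy in electronic energy at B3LYP-D3/TZVP in the gas phase (between the molecules of the two sides, each as the data set optimised it on its own) that comes to -16.7 kcal/mol. For the way back it gives an 82.3 kcal/mol reverse barrier in electronic energy at B3LYP-D3/TZVP in the gas phase (above the product as the data set optimised it on its own).

B: Then item by item. The barrier?

A: On the barrier: the blind forecast of 42.0 kcal/mol for the barrier in electronic energy at B3LYP-D3/TZVP in the gas phase (above the reactant as the data set optimised it on its own) lies 23.6 kcal/mol under the calculated value.

B: The forming bond at N4?

A: On N4-N6: the blind forecast of 1.95 Å for N4-N6 at the transition state is 0.29 Å longer than the calculated value.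

B: The breaking one?

A: On C9-N4: the forecast of 2.05 Å for C9-N4 is 0.38 Å longer than the calculated value.

B: And the position?

A: On the position: the blind forecast that the transition state would be central holds: the saddle point is central.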